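`CC(=O)O/[CH:5]=[CH:6]/[C:3](C)=[CH2:9].N#C/[CH:7]=[CH:1]/Cl>>CC(=O)O[C@H:5]1[CH:6]=[C:3](C)[CH2:9][C@H:7](C#N)[C@H:1]1Cl`

`C[C:3](=[CH2:9])/[CH:6]=[CH:5]/Cl.N#C/[CH:7]=[CH:1]/Cl>>C[C:3]1=[CH:6][C@H:5](Cl)[C@H:1](Cl)[C@@H:7](C#N)[CH2:9]1`

Each of the two reactions drawn here, read from left to right, is a Diels-Alder reaction.

The alkene partner is the same in the acetoxy member and the chloro member: two carbons, C7 and C1, joined by a double bond, with a cyano group on C7 and a chlorine on C1. The diene has the same frame in each member, a four-carbon chain running C5, C6, C3, C9, with double bonds at C6-C5 and C9-C3, a methyl group on C3 and a methylene end at C9. Two new bonds form: C9-C7 and C5-C1. No bond breaks. C9-C3, C6-C5 and C7-C1 each drop to a single bond, and C3-C6 rises to a double bond. The one group that is changed sits on C5: an acetoxy group, joined through its oxygen, in the acetoxy member, and a chlorine in the chloro member. C5 is an end of the diene and gains the new bond to C1, which puts the changed group directly on a reacting atom. Each product is a six-membered carbon ring, closed through C5, C6, C3, C9, C7 and C1, with its ring double bond at C3-C6. The methyl group remains on C3, the cyano group on C7 and the chlorine on C1. C5 carries the acetoxy group in one product and a second chlorine in the other.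

The barriers are told in electronic energy, in the gas phase; at 1.0 kcal/mol or less a gap counts as too close to call; the energies at both levels rest on the geometries optimised at B3LYP-D3(BJ)/def2-SVP; for either member a barrier is the height above the separated molecules.

At B3LYP-D3(BJ)/def2-SVP one finds a barrier of 12.9 kcal/mol for the acetoxy member and of 14.0 kcal/mol for the chloro member; between the two lies a gap of 1.1 kcal/mol, the acetoxy member being the lower.

At B3LYP-D3(BJ)/def2-TZVP the calculation gives 16.9 kcal/mol for the acetoxy member and 17.9 kcal/mol for the chloro member: the two lie 1.0 kcal/mol apart, too close to call.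

The change from B3LYP-D3(BJ)/def2-SVP to B3LYP-D3(BJ)/def2-TZVP moves the acetoxy member's barrier by +4.0 kcal/mol and the chloro member's by +3.9 kcal/mol: the gap (the chloro member's barrier less the acetoxy member's) goes from +1.1 kcal/mol to +1.0 kcal/mol and so moves by 0.1 kcal/mol.

Over 3,505 counted pairs, made of 3,749 reactions of this class, a gap moves by 0.3 kcal/mol in the median where a barrier moves by 4.1 kcal/mol (sizes alone), and by 0.7 kcal/mol or less in eight pairs of ten; the order that is called at B3LYP-D3(BJ)/def2-SVP, in 2,051 pairs, stands at B3LYP-D3(BJ)/def2-TZVP in 1,809, is turned round in 2 and is too close to call in 240; this pair is among those counted.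

Turning to a further pair of the class, the gap at B3LYP-D3(BJ)/def2-TZVP is estimated as the gap at B3LYP-D3(BJ)/def2-SVP, plus or minus 0.7 kcal/mol in eight cases of ten; the barriers themselves move at least twice as far: 4.1 kcal/mol in the median against 0.3 kcal/mol; how true either level is lies outside these numbers.

The gap of this pair moves by 0.1 kcal/mol, which lies within the 0.7 kcal/mol of eight in ten; the order of the two is called at B3LYP-D3(BJ)/def2-SVP and too close to call at B3LYP-D3(BJ)/def2-TZVP.

How often such an estimate holds was counted on some computed cases of the class; for further cases it may hold less often.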